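Start with the drawing, and look at what sits on each reacting atom: `C[Si](C)(C)C[C:7]1=[CH:5][O:3][C@@H:8]1C>>C[Si](C)(C)C/[C:7](=[CH:8]\C)[CH:5]=[O:3]`. The reactant is a four-membered ring holding one oxygen. On the left, C8 carries a methyl group and one hydrogen, C5 carries one hydrogen, and C7 carries no hydrogen at all. C7 bears the trimethylsilylmethyl group instead, and the silicon stands one carbon away from the ring. O3 links C5 to C8. Now look at the right-hand side. You find an aldehyde group made of C5 and O3, and a carbon-carbon double bond between C7 and C8, with the methyl group still on C8.

The step drawn here, read from left to right, is a four-electron ring opening of a 2H-oxete.

So which bonds have to change? One bond breaks: O3-C8. O3-C5 rises to a double bond, C7-C8 rises to a double bond, and C5-C7 drops to a single bond. That leaves you with some open questions. How long is the breaking bond at the transition state? How far has each of the four bonds come there? Which end of the breaking bond takes up electrons? How high is the climb, and where does the step end?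

Take the length. The optimised reactant has O3-C8 at 1.48 Å at the reactant end of the path, and the saddle point has O3-C8 at 1.97 Å at the transition state.

Turn now to the progress of each bond. Here by bond order is meant the Wiberg bond order in the IAO basis, by charge the IAO charge, at B3LYP-D3(BJ)/def2-SVP. The breaking bond shows a bond order of 0.53 for O3-C8 at the transition state, and O3-C8 stands at 45% of its change in bond order. What about the other three bonds? In the calculation they come out with a bond order of 1.35 for O3-C5, a bond order of 1.21 for C7-C8 and a bond order of 1.50 for C5-C7.

And the electrons? For the oxygen end, set -0.39 e on O3 at the reactant end of the path beside -0.44 e on O3 at the transition state. The carbon end has 0.12 e on C8 at the reactant end of the path beside 0.10 e on C8 at the transition state.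

Where does this saddle point lie between reactant and product? The transition state is central, and the path runs in one stage.

That brings you to the energies: barriers are counted from the minimum at the reactant end of the path; unless something else is named they are given in free energy (harmonic, 1 M), in the gas phase, at ωB97M-V/def2-TZVP//B3LYP-D3(BJ)/def2-SVP. How high is the climb? The calculation gives a barrier in free energy (harmonic, 1 M) above the minimum at the reactant end of the path at ωB97M-V/def2-TZVP//B3LYP-D3(BJ)/def2-SVP in the gas phase that comes to 25.4 kcal/mol. And where does the step end? It ends with a reaction energy in free energy (harmonic, 1 M) between the minima at the two ends of the path at ωB97M-V/def2-TZVP//B3LYP-D3(BJ)/def2-SVP in the gas phase that comes to -24.9 kcal/mol.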